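A forecaster working blind could see the drawn structures, the bonds that change, the level and the medium, and could see no number of the calculation. The step as drawn is `CC[C:4]#[N+:1][O-:8].C/[CH:6]=[CH:5]/Br>>CC[C:4]1=[N:1][O:8][C@H:5](Br)[C@H:6]1C`. The step drawn here, read from left to right, is a 1,3-dipolar cycloaddition of a nitrile oxide to an alkene. Partner A is `CC[C:4]#[N+:1][O-:8]`, which bears N1, C4 and O8, and partner B is `C/[CH:6]=[CH:5]/Br`, which bears C5 and C6. In partner A an ethyl group stands on C4, C4 is triple-bonded to N1, N1 bears a formal positive charge and O8 bears a formal negative charge. In partner B, C5 and C6 share a double bond, C5 bears the bromine and C6 bears the methyl group. The product joins C4 to C6 and O8 to C5, so a five-membered ring closes through C4, N1, O8, C5 and C6. Two bonds form, C4-C6 and O8-C5, while C4-N1 drops to a double bond and C6-C5 drops to a single bond. In the drawn product the bromine and the methyl group stand on neighbouring ring carbons.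

The forecaster judged that the alkene of partner B would be only mildly activated. It reasoned that the bromine would lower the orbital energies of the alkene modestly, and it reasoned that the methyl group would raise them. The forecaster assumed that bringing two molecules together would add a sizable entropic penalty to the free energy. The forecaster concluded with one figure for the barrier. The forecaster argued that the step would release free energy and that the transition state would be early. Both forming bonds should then be fairly long at the transition state. The forecaster pictured the carbon-carbon bond as the stronger interaction there, and it reasoned that the carbon-oxygen bond would be the longer of the two. The methyl group on C6 should add a small cost on the carbon-carbon side and stretch that bond slightly.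

The calculation now takes over. The path runs in one stage. At the transition state the reacting atoms form a ring of five atoms. The finished ring serves as the yardstick, with a C4-C6 distance of 1.52 Å at the product end of the path and an O8-C5 distance of 1.39 Å. The saddle point itself has a C4-C6 distance of 2.15 Å at the transition state. The forecast of 2.20 Å for C4-C6 proved 0.05 Å too long, which counts as a hit. On the oxygen side of the ring the same structure has an O8-C5 distance of 2.36 Å. The forecast of 2.40 Å for O8-C5 proved 0.04 Å too long, which counts as a hit.

The next question needs a measure of bonding. The bond orders are of Wiberg's kind, in the IAO basis and the charges are IAO charges, at B3LYP-D3(BJ)/def2-SVP. At the saddle point the two new bonds reach a C4-C6 bond order of 0.33 at the transition state and an O8-C5 bond order of 0.22. Within the partners the same structure has a C4-N1 bond order of 2.09, a C6-C5 bond order of 1.60 and an N1-O8 bond order of 1.40. Measured against the whole path, C4-C6 stands at 34% of its change in bond order, and O8-C5 stands at 21% of its change in bond order. The two forming bonds have made 27% of their change in bond order on average. The blind forecast that the transition state would be early holds: the transition state is early.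

Energies enter at this point. Energies are given in free energy (harmonic, 1 M) at ωB97M-V/def2-TZVP//B3LYP-D3(BJ)/def2-SVP in the gas phase and a barrier is counted from the separated molecules, unless something else is named. Reaching the saddle point means distorting both partners. The electronic distortion energy of partner B at B3LYP-D3(BJ)/def2-SVP in the gas phase, 6.2 kcal/mol, is smaller than that of partner A, 19.8 kcal/mol. Opposite these costs stands an electronic interaction energy of -14.6 kcal/mol between the two distorted partners at the transition state at B3LYP-D3(BJ)/def2-SVP in the gas phase. Next comes a barrier of 11.3 kcal/mol at B3LYP-D3(BJ)/def2-SVP in the gas phase, in electronic energy, above the separated molecules. Across the whole step the calculation has a reaction energy of -35.8 kcal/mol at ωB97M-V/def2-TZVP//B3LYP-D3(BJ)/def2-SVP in the gas phase, in free energy (harmonic, 1 M), between the separate, relaxed molecules of the two sides. The free-energy barrier on several levels closes the account. On the geometries optimised at B3LYP-D3(BJ)/def2-SVP, the saddle point's and those of the minima on both sides, the barrier in free energy (harmonic, 1 M) above the separated molecules in the gas phase comes to 22.5 kcal/mol at B3LYP-D3(BJ)/def2-SVP, 24.9 kcal/mol at B3LYP-D3(BJ)/def2-TZVP, 26.3 kcal/mol at M06-2X/6-31G(d), 22.6 kcal/mol at PBE0-D3(BJ)/def2-SVP and 27.0 kcal/mol at ωB97M-V/def2-TZVP. The blind forecast of 21.0 kcal/mol for the barrier in free energy (harmonic, 1 M) above the separated molecules at ωB97M-V/def2-TZVP//B3LYP-D3(BJ)/def2-SVP in the gas phase proved 6.0 kcal/mol too low.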